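Which bonds are made and broken in `C[C:8]([CH:9]=[CH2:5])=[CH2:3].C[C:2](C)=[S:4]>>C[C:8]1=[CH:9][CH2:5][S:4][C:2](C)(C)[CH2:3]1`, and how high is the barrier? As drawn, from left to right, this step is a hetero-Diels-Alder reaction of a diene with a thiocarbonyl compound. Two bonds form, C3-C2 and C5-S4. C2-S4 drops to a single bond, as do C3-C8 and C9-C5, and C8-C9 rises to a double bond. The diene `[CH2:5]=[CH:9][C:8](=[CH2:3])C` carries its one methyl group on C8, an inner carbon of the chain, and its two termini, C3 and C5, are unsubstituted methylene ends. In the partner `C[C:2](C)=[S:4]`, the thiocarbonyl carbon C2 bears two methyl groups. The product is a six-membered ring of five carbons and one sulfur, in which C2 is a quaternary carbon and S4 a sulfide sulfur bonded to C2 and C5. Gas phase, electronic energies, barriers from the separated molecules; the geometries come from B3LYP-D3(BJ)/def2-SVP. This step's barrier reads 18.3 kcal/mol at B3LYP/def2-SVP and 8.1 kcal/mol at B3LYP-D3(BJ)/def2-SVP, a move by -10.2 kcal/mol. The median move among 148 steps of its class computed alike is -12.4 kcal/mol; eight of ten of those steps lie between -14.7 kcal/mol and -9.6 kcal/mol: this step lies inside that span. What carries over to a next step computed alike is the barrier at B3LYP/def2-SVP plus the class's median, with an allowance of 2.8 kcal/mol, as an estimate of the barrier at B3LYP-D3(BJ)/def2-SVP: among the steps counted the allowance covered eight of ten or more. Before anything is added, this step's two barriers stand 10.2 kcal/mol apart; with the median added the sum reads 5.9 kcal/mol and misses by 2.2 kcal/mol: within the allowance. This step is not among the 148 steps counted.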